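`CC(C)(C)[C@@H:7]1[CH2:3][C@H:1]2[CH:6]=[CH:8][C@@H:4]1[CH:9]=[CH:10]2`

Start with the tert-butyl group on C7 in this reaction: `CC(C)(C)[C@@H:7]1[CH2:3][C@H:1]2[CH:6]=[CH:8][C@@H:4]1[CH:9]=[CH:10]2>>CC(C)(C)[CH:7]=[CH2:3].[cH:1]1[cH:6][cH:8][cH:4][cH:9][cH:10]1`. The step drawn here, read from left to right, is a retro-Diels-Alder loss of an alkene from a bicyclooctadiene to an arene. What do you find at the reacting atoms? C7 carries the tert-butyl group and one hydrogen, and its neighbour C3 is a methylene with two hydrogens. C1 and C4 are the two bridgeheads, each with one hydrogen. Three bridges join them: C6 and C8 share a double bond, C9 and C10 share a second one, and C3 and C7 form the saturated bridge, with C3 bonded to C1 and C7 bonded to C4. Which bonds have to break? C1-C3 breaks and C4-C7 breaks, and the saturated bridge leaves as one unit. What is new in the products? C7-C3 rises to a double bond, which gives an alkene with the tert-butyl group on C7 and a terminal methylene at C3. C1, C6, C8, C4, C9 and C10 now form a benzene ring, each atom bearing one hydrogen. Counted from the reactant at its lowest located minimum: electronic energies, gas phase, geometries from B3LYP-D3(BJ)/def2-SVP throughout. This step's barrier reads 33.0 kcal/mol at M06-2X/def2-TZVP and 36.2 kcal/mol at ωB97M-V/def2-TZVP, a move by +3.2 kcal/mol. The 124 steps of its class computed alike show +3.2 kcal/mol in the median for that change, eight of ten between +2.9 kcal/mol and +3.5 kcal/mol: this step lies inside that span. What to allow for on a next step of this class computed alike: 0.3 kcal/mol around the barrier at M06-2X/def2-TZVP with the class's median added, as in eight of ten or more of these steps. If nothing is added, this step's barrier at M06-2X/def2-TZVP is 3.2 kcal/mol off the one at ωB97M-V/def2-TZVP; the class's median added gives a sum of 36.2 kcal/mol, 0.0 kcal/mol away: within the allowance. This step is one of the 124 steps counted.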